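The diene in one reaction is `[CH2:4]=[CH:5]/[CH:6]=[CH:2]/c1ccco1`, the 2-furyl member; in the other it is `[CH2:4]=[CH:5]/[CH:6]=[CH:2]/C`, the methyl member. Both meet the same partner, `O=C/[CH:3]=[CH:9]/Cl`, with an aldehyde group on C3 and a chlorine on C9. The group that varies stands on C2, a diene end that gains a bond. Two bonds form, C2-C9 and C4-C3, and the reacting atoms make a ring of six.

What should the ring do to the barrier? The forecaster reasoned that the oxygen of the 2-furyl ring would push electron density into the diene. It expected the ring to spread the positive charge building across C2, C5 and C6. The methyl group was thought to release electrons only weakly. The forecaster expected a penalty from lost conjugation once C2 turned tetrahedral. It judged that the electronic help would outweigh this penalty. The forecaster expected the 2-furyl barrier to lie below the methyl barrier and guessed a definite gap between them.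

Energies are given in electronic energy at ωB97M-V/def2-TZVP//B3LYP-D3(BJ)/def2-SVP in the gas phase, unless something else is named, and a barrier is counted from the separated molecules. Each member's transition state is the exo one; the endo paths are not compared here. As to the order of the two members, the blind forecast that the 2-furyl member would have the lower barrier does not hold: the barrier in electronic energy above the separated molecules at ωB97M-V/def2-TZVP//B3LYP-D3(BJ)/def2-SVP in the gas phase for the 2-furyl member, 19.2 kcal/mol, is higher than that for the methyl member, 18.0 kcal/mol. The barrier in electronic energy above the separated molecules at ωB97M-V/def2-TZVP//B3LYP-D3(BJ)/def2-SVP in the gas phase of the 2-furyl member lies 1.2 kcal/mol above that of the methyl member. On the size of that difference, the blind forecast of 2.0 kcal/mol for the gap by which the 2-furyl member would lie below the other, both barriers taken in electronic energy above the separated molecules at ωB97M-V/def2-TZVP//B3LYP-D3(BJ)/def2-SVP in the gas phase, came out 3.2 kcal/mol too large.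

Next come the transition states. The varied group stands on C2. The bond to ask about is C2-C9, and beside it the mean of the two forming bonds. By bond order is meant the Wiberg bond order in the IAO basis, at B3LYP-D3(BJ)/def2-SVP. The two members are about the same in the mean share of their change in bond order that the two forming bonds have made and the share of its change in bond order that C2-C9 has made, all at the transition state. As for the position along the path, the transition state is early in both members.

What of C4-C3, at the methylene end of the diene? The share of its change in bond order that C4-C3 has made at the transition state of the methyl member, 28%, is smaller than that at the transition state of the 2-furyl member, 36%. And how evenly do the two forming bonds change? In the calculation, the synchronicity at the transition state of the 2-furyl member, 0.96, is larger than that at the transition state of the methyl member, 0.80.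

Where does the step end? The 2-furyl member ends in `O=C[C@H:3]1[CH2:4][CH:5]=[CH:6][C@H:2](c2ccco2)[C@@H:9]1Cl`, the methyl member in `C[C@H:2]1[CH:6]=[CH:5][CH2:4][C@H:3](C=O)[C@H:9]1Cl`, and in each C5-C6 rises to a double bond, while C4-C5, C2-C6 and C3-C9 drop to single bonds. The reaction energy in electronic energy between the separate, relaxed molecules of the two sides at ωB97M-V/def2-TZVP//B3LYP-D3(BJ)/def2-SVP in the gas phase for the methyl member, -45.3 kcal/mol, is lower than that for the 2-furyl member, -41.5 kcal/mol. For comparison, the barrier in electronic energy above the separated molecules at B3LYP-D3(BJ)/def2-SVP in the gas phase for the methyl member, 11.2 kcal/mol, is lower than that for the 2-furyl member, 13.1 kcal/mol.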